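In `CC(=O)N1[CH2:5][CH:1]=[C:3](c2ccc(C)cc2)[CH2:4]1>>CC(=O)n1[cH:5][cH:1][c:3](-c2ccc(C)cc2)[cH:4]1.[H][H]`, H5-H4 has to form, while H5-C5 and C4-H4 have to break. As drawn, from left to right, this step is a loss of dihydrogen from a five-membered ring (a 1,4-elimination across the ring). The ring of the reactant has five atoms: the nitrogen, which bears an acetyl group, then C5, C1, C3 and C4. C3 carries a para-methylphenyl group, and C1 and C3 share the one double bond of the ring. H5 stands on C5 and H4 on C4, and both of these carbons are bonded to the ring nitrogen. In the product the ring keeps its five atoms, and the acetyl and para-methylphenyl groups stay where they were. Between the two drawings C1-C3 drops to a single bond, while C5-C1 and C3-C4 gain double-bond character. What does it cost to bring H5 and H4 into one molecule?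

The saddle point of this step and the minima on both sides were optimised at B3LYP-D3(BJ)/def2-SVP, and every other level here is a single point on those structures. How far does the barrier differ from level to level? How high does it stand at each? And what of the reaction energy? Here the level is B3LYP-D3(BJ)/def2-SVP in the gas phase, energies are told in electronic energy and a barrier is measured from the reactant at its lowest located minimum, save where something else is named.

Take PBE0-D3(BJ)/def2-SVP next, which keeps the basis set of the optimisation and exchanges the functional. With B3LYP-D3(BJ)/def2-SVP as the reference, PBE0-D3(BJ)/def2-SVP//B3LYP-D3(BJ)/def2-SVP moves the barrier, counted from the reactant at its lowest located minimum, by no more than 0.4 kcal/mol, in electronic energy in the gas phase: the two values count as about the same. Then comes PBE0-D3(BJ)/def2-TZVP, which keeps that functional and exchanges the basis set. With B3LYP-D3(BJ)/def2-SVP as the reference, PBE0-D3(BJ)/def2-TZVP//B3LYP-D3(BJ)/def2-SVP moves the barrier, counted from the reactant at its lowest located minimum, by no more than 0.4 kcal/mol, in electronic energy in the gas phase: the two values count as about the same.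

Now the barriers themselves, in the same order of levels. One set of structures, the saddle point and the minima on both sides as optimised at B3LYP-D3(BJ)/def2-SVP, gives a barrier in electronic energy above the reactant at its lowest located minimum in the gas phase of 58.3 kcal/mol at B3LYP-D3(BJ)/def2-SVP, 57.9 kcal/mol at PBE0-D3(BJ)/def2-SVP and 57.9 kcal/mol at PBE0-D3(BJ)/def2-TZVP.

There remains the comparison of the two ends of the step, the reactant on one side and the product ring with dihydrogen on the other. For the step as a whole, the calculation returns a reaction energy of 16.6 kcal/mol at B3LYP-D3(BJ)/def2-SVP in the gas phase, in electronic energy, between the separate, relaxed molecules of the two sides. Next in the same order stands a reaction energy of 20.3 kcal/mol at PBE0-D3(BJ)/def2-SVP//B3LYP-D3(BJ)/def2-SVP in the gas phase, in electronic energy, between the separate, relaxed molecules of the two sides. The list closes with a reaction energy of 19.0 kcal/mol at PBE0-D3(BJ)/def2-TZVP//B3LYP-D3(BJ)/def2-SVP in the gas phase, in electronic energy, between the separate, relaxed molecules of the two sides.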